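A: Start at the reactant end, with every bond still as drawn: `C=[CH:8][C@@H:7](N)/[C:1](C)=[NH+:2]\[CH2-:9]`. C9 is a methylene carbon with a formal negative charge, bonded to N2, which carries the positive charge and is doubly bonded to C1. C1 holds a methyl group and is joined to C7. C7 bears the amino group and the vinyl group, whose inner carbon is C8.

B: And the product?

A: `C=[CH:8][CH2:9][NH:2]/[C:1](C)=[CH:7]/N`. The vinyl group has left C7 and now stands on C9, which makes an allyl group on N2. In the drawing, C9-C8 forms and C7-C8 breaks. C1-C7 rises to a double bond, C1-N2 drops to a single bond, and N2 ends as a neutral amine nitrogen.

B: Then C8 trades one carbon partner for another, and the atoms C8, C9, N2, C1 and C7 are all involved. My questions are these. Where on the path does the transition state lie? Do the making and the breaking at C8 go together or one after the other? How high is the climb?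

A: Two conventions to begin with. For the electronic side, the charges are IAO charges and the bond orders are of Wiberg's kind, in the IAO basis. For the energies, energies are given in electronic energy at B3LYP-D3(BJ)/def2-SVP in the gas phase, unless something else is named, and a barrier is counted from the minimum at the reactant end of the path.

B: Good. Pick a point on the way up and look at both contacts of C8.

A: Take this one: 24% into the stretch of the path in which the bonds change, the electronic energy at B3LYP-D3(BJ)/def2-SVP in the gas phase stands at 20.1 kcal/mol above the minimum at the reactant end of the path; C9-C8 is 2.08 Å long (bond order 0.40), C7-C8 is 1.58 Å long (0.92).

B: Now the top itself. Where does it come?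

A: On that, the transition state comes at 29% of the stretch of the path in which the bonds change. By the same measure, judged by how far the bond changes have come, the transition state is early.

B: And its height?

A: The path's own level yields a 20.6 kcal/mol barrier in electronic energy above the minimum at the reactant end of the path at B3LYP-D3(BJ)/def2-SVP in the gas phase. A single-point energy on the same geometries comes out as a 21.1 kcal/mol barrier in electronic energy above the minimum at the reactant end of the path at ωB97M-V/def2-TZVP//B3LYP-D3(BJ)/def2-SVP in the gas phase.

B: Past the top, I want to see C8 again, with its old partner C7 and its new partner C9 side by side.

A: The midpoint of the stretch serves for that: 50% into the stretch of the path in which the bonds change, the electronic energy at B3LYP-D3(BJ)/def2-SVP in the gas phase stands at 15.9 kcal/mol above the minimum at the reactant end of the path; C9-C8 is 1.64 Å long (bond order 0.85), C7-C8 is 1.65 Å long (0.79).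

B: Is there a minimum anywhere between the two events at C8?

A: As to the shape, the path runs in two stages through a single transition state, with no minimum between them.

B: That leaves the question of sequence for the two bonds at C8.

A: The calculation settles it: along the path C7-C8 lags behind C9-C8.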